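I look at the reactant `[H]/N=[C:9](/C)[CH2:6][CH:5]=[C:3]=N` and the product `[H]/N=[C:9](/C)[CH:5]1/[C:3](=N\[H])[CH2:6]1`, and I begin where the forecaster began. The forecaster pictured one skeletal rearrangement in which the imidoyl group on C9 would shift while a three-membered ring would close. I note what the drawings themselves say. C6-C9 breaks. C9-C5 forms. C6-C3 forms. The product is a single molecule with a ring of three carbons, C5, C3 and C6, and an imine nitrogen outside the ring on C3. The reacting atoms at the saddle point form a ring of four atoms.

Now the forecaster's reasoning, step by step. The forecaster thought that C3 should accept C6 readily. It reasoned that C5 should be picked up by C9. The forecaster argued that the methyl group and the imine nitrogen on C9 should steady whatever character builds up there. It reasoned that this help should ease the barrier somewhat. The forecaster judged that no strong help from a heteroatom would be on offer. It reasoned that building a small ring with an outside double bond should be costly, so it expected the barrier to stay demanding. The forecaster assumed that the two sides would lie close in energy, so it expected a central transition state. The forecaster inferred that the bond to C3 should be the more advanced of the two forming bonds, so it expected C6-C3 to be the closer contact and C9-C5 to be somewhat longer.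

I commit to that and turn to the calculation, geometry before energy. The saddle point shows lengths of 1.52 Å for C6-C3 and 1.87 Å for C9-C5 and 1.71 Å for C6-C9 at the transition state. For the bond orders I need a convention: charges are IAO charges and bond orders are Wiberg bond orders in the IAO basis, at B3LYP-D3(BJ)/def2-SVP on the data set's geometries. On the ring-closing bond: C6-C3 has made 89% of its change in bond order at the transition state. On the migration: C9-C5 has made 50% of its change in bond order, and C6-C9 has made 30% of its change in bond order. As a mean over them, on average the three forming and breaking bonds stand at 56% of their change in bond order. The calculation also gives a C5-C3 bond order of 1.18.

Next I need energies, and a convention for them: the level is B3LYP-D3/TZVP in the gas phase and the energies are given in electronic energy, unless something else is named; a barrier is counted from the reactant as the data set optimised it on its own. The RGD1 data set reports no path followed from this saddle point at a DFT level; it assigned the saddle point to this reaction with a trained classifier; the energies, at B3LYP-D3/TZVP, are the set's own, and the bond orders and charges are ours, at B3LYP-D3(BJ)/def2-SVP on the set's geometries. How high is the climb? The calculation gives a barrier of 90.2 kcal/mol in electronic energy at B3LYP-D3/TZVP in the gas phase (above the reactant as the data set optimised it on its own). For the two sides, the calculation gives a reaction energy in electronic energy at B3LYP-D3/TZVP in the gas phase (between the molecules of the two sides, each as the data set optimised it on its own) that comes to 13.3 kcal/mol. At this level the step is more uphill than the forecaster assumed when it put the two sides close in energy. For the way back, the calculation gives a 77.0 kcal/mol reverse barrier in electronic energy at B3LYP-D3/TZVP in the gas phase (above the product as the data set optimised it on its own).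

Now I go item by item. On the look of the saddle point: the blind forecast that the transition state would be central holds: this is a central transition state. On the ring-closing contact: the blind forecast of 2.00 Å for C6-C3 at the transition state came out 0.48 Å too long. On the migration contact: the forecast of 2.20 Å for C9-C5 came out 0.33 Å too long. On the barrier: the blind forecast of 40.0 kcal/mol for the barrier in electronic energy at B3LYP-D3/TZVP in the gas phase (above the reactant as the data set optimised it on its own) came out 50.2 kcal/mol too low.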